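Which bonds change in `c1ccc([C@@H:3]2[C:8](C3CC3)=[CH:6][CH2:5][N:1]=[N:9]2)cc1>>c1ccc(/[CH:3]=[C:8](/C2CC2)[CH:6]=[CH2:5])cc1.[N:9]#[N:1]`, and what does the barrier of that step come to? In the reactant `[CH:6]1=[C:8](C2CC2)[C@@H:3](c2ccccc2)[N:9]=[N:1][CH2:5]1`, C3 bears a phenyl group and one hydrogen, and its ring neighbour C8 bears a cyclopropyl group. C6 next to it bears one hydrogen, C5 is a methylene carbon, and N1 and N9 bear no group at all. As drawn, from left to right, this step is a retro-Diels-Alder loss of dinitrogen from a 3,6-dihydropyridazine to a diene. The ring of the reactant has six members, in the order C3, C8, C6, C5, N1, N9, with N9 closing back onto C3, and it holds two double bonds, C8-C6 and N1-N9. C3 is its one stereocentre. Each ring nitrogen is tied to one carbon: N9 to C3, N1 to C5. Two bonds break, C3-N9 and C5-N1, and no bond forms between atoms that stood apart. N1-N9 rises to a triple bond, and N1 and N9 leave as the dinitrogen molecule `N#N`. C8-C6 drops to a single bond. C3-C8 rises to a double bond, and C6-C5 rises to a double bond. In the open-chain diene `[CH2:5]=[CH:6]/[C:8](=[CH:3]\c1ccccc1)C1CC1`, C3 now bears the phenyl group on a double bond whose other end, C8, holds the cyclopropyl group, and C5 has become a terminal methylene end. Measured from the reactant at its lowest located minimum, the two barriers share one level, B3LYP-D3(BJ)/def2-SVP, which also gave geometries and harmonic frequencies; the gas counts as ideal, 1 atm, 298.15 K; in this class one molecule passes through the saddle point. From electronic to Gibbs free energy a barrier adds three changes: zero-point energy, thermal enthalpy, and entropy times minus the temperature. -2.0 kcal/mol: that is the correction of this step, whose barrier is 10.7 kcal/mol in electronic energy and 8.7 kcal/mol in free energy. A lone molecule gives up neither its translation nor much of its rotation on the way up, so the entropy term stays small: -0.2 kcal/mol. In the 337 steps counted for this class the median correction is -1.9 kcal/mol, four in five from -2.3 kcal/mol to -1.3 kcal/mol; this step's correction lies inside that range. An estimate for a further step of the class: its electronic barrier with 1.9 kcal/mol taken off, give or take 0.6 kcal/mol; at least four counted steps in five bear that out. Tried on this step: 10.7 kcal/mol with 1.9 kcal/mol taken off comes to 8.8 kcal/mol; the calculation gives 8.7 kcal/mol: 0.1 kcal/mol off, inside the margin.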